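Start with the bonds that have to change in `C/[N:4]=[CH:9]/[CH:3]=[C:8](/c1ccc(F)cc1)[O:6][C:1](C)=O>>C[N:4](/[CH:9]=[CH:3]\[C:8](c1ccc(F)cc1)=[O:6])[C:1](C)=O`: N4-C1 forms and O6-C1 breaks. Read the labels with me. On the left, C1 is the carbonyl carbon of the acetyl group, and it is bonded to O6. O6 is bonded to C8, and C8 carries the fluorophenyl ring. C8 is double-bonded to C3, C3 is joined to C9, and C9 is double-bonded to N4, which bears a methyl group. Now follow the chain from O6 through C8, C3 and C9 to N4. The acetyl group leaves one end of that chain and arrives at the other. What happens to the chain itself? C9-C3 rises to a double bond, C8-O6 rises to a double bond, N4-C9 drops to a single bond, and C3-C8 drops to a single bond. The fluorophenyl ring stays on C8, and the methyl group stays on N4.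

The step drawn here, read from left to right, is a 1,5-shift of an acyl group from oxygen to nitrogen.

Now ask yourself three things. How high is the saddle point of this step? From which starting point is that height counted? Does the number move with the level of theory or the medium?

Let us fix the terms: unless something else is named, an energy here is an electronic energy at ωB97M-V/def2-TZVP on geometries from B3LYP-D3(BJ)/def2-SVP in the gas phase, and a barrier is counted from the reactant at its lowest located minimum. Counted that way, the calculation gives a 10.1 kcal/mol barrier in electronic energy above the reactant at its lowest located minimum at ωB97M-V/def2-TZVP//B3LYP-D3(BJ)/def2-SVP in the gas phase.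

What if you start the count somewhere else? The same saddle point then carries an 8.7 kcal/mol barrier in electronic energy above the minimum at the reactant end of the path at ωB97M-V/def2-TZVP//B3LYP-D3(BJ)/def2-SVP in the gas phase.

What about the level of theory? Keep the geometries and change the method. With the saddle point and the minima on both sides kept as optimised at B3LYP-D3(BJ)/def2-SVP, the barrier in electronic energy above the reactant at its lowest located minimum in the gas phase comes to 7.0 kcal/mol at B3LYP-D3(BJ)/def2-SVP, 10.6 kcal/mol at B3LYP/6-31G(d), 7.8 kcal/mol at PBE0-D3(BJ)/def2-TZVP and 10.1 kcal/mol at ωB97M-V/def2-TZVP. You can also measure each result against the level that produced the geometries. Set against B3LYP-D3(BJ)/def2-SVP, B3LYP/6-31G(d)//B3LYP-D3(BJ)/def2-SVP raises the barrier, counted from the reactant at its lowest located minimum, by 3.6 kcal/mol, both in electronic energy in the gas phase. Now take the next comparison of the same kind: set against B3LYP-D3(BJ)/def2-SVP, PBE0-D3(BJ)/def2-TZVP//B3LYP-D3(BJ)/def2-SVP moves the barrier, counted from the reactant at its lowest located minimum, by 0.8 kcal/mol, which counts as about the same, both in electronic energy in the gas phase.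

And the medium? You have two solvents here, each treated with two continuum models. Going from the gas phase to a conductor-like polarizable continuum model of acetonitrile at B3LYP-D3(BJ)/def2-SVP, in electronic energy, moves the barrier, counted from the reactant at its lowest located minimum, by 0.6 kcal/mol, which counts as about the same. Keep the solvent and change the model: going from the gas phase to the SMD (solvation model based on density) continuum model of acetonitrile at B3LYP-D3(BJ)/def2-SVP, in electronic energy, moves the barrier, counted from the reactant at its lowest located minimum, by 0.9 kcal/mol, which counts as about the same. Now turn to the other solvent: going from the gas phase to a conductor-like polarizable continuum model of toluene at B3LYP-D3(BJ)/def2-SVP, in electronic energy, moves the barrier, counted from the reactant at its lowest located minimum, by 0.3 kcal/mol, which counts as about the same. Change the model once more: going from the gas phase to the SMD (solvation model based on density) continuum model of toluene at B3LYP-D3(BJ)/def2-SVP, in electronic energy, lowers the barrier, counted from the reactant at its lowest located minimum, by 1.1 kcal/mol.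

Where does the step lead? The path ends with a reaction energy in electronic energy between the minima at the two ends of the path at B3LYP-D3(BJ)/def2-SVP in the gas phase that comes to -6.9 kcal/mol. The same path shows a reaction energy in electronic energy between the minima at the two ends of the path at ωB97M-V/def2-TZVP//B3LYP-D3(BJ)/def2-SVP in the gas phase that comes to -6.7 kcal/mol.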